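The question is what the barrier of the step `CO/[CH:2]=[CH:8]\[CH:7]=[CH2:9].C[C:4]#[C:1]C#N>>CO[C@H:2]1[CH:8]=[CH:7][CH2:9][C:1](C#N)=[C:4]1C` amounts to, given that one saddle point can be quoted as several correct numbers. In `[CH2:9]=[CH:7]/[CH:8]=[CH:2]\OC` a methoxy group sits on C2, and the chain runs on through C8 and C7 to C9, a bare methylene end. In `C[C:4]#[C:1]C#N` C4 carries a methyl group and C1 carries the cyano group. C9-C1 and C2-C4 form and close a ring of six atoms. C7-C8 rises to a double bond, while C9-C7 and C8-C2 drop to single bonds and C1-C4 drops from a triple to a double bond. The step drawn here, read from left to right, is a Diels-Alder reaction with an alkyne as the dienophile.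

The forecaster reasoned that the methoxy group and the cyano group would make a favourable electronic pairing, and that this should hold the barrier down. The forecaster thought that poorer overlap at the linear alkyne carbons would push the barrier up. It reasoned that the barrier should still stay below that of an unactivated case. The forecaster reasoned that two new sigma bonds would replace a weak part of the triple bond. It also expected the cyano group to stay conjugated with the new ring double bond. Both should make the reaction exothermic.

Unless something else is named, an energy here is an electronic energy at ωB97M-V/def2-TZVP on geometries from B3LYP-D3(BJ)/def2-SVP in the gas phase and a barrier is counted from the separated molecules. The calculation finds a 25.3 kcal/mol barrier in electronic energy above the separated molecules at ωB97M-V/def2-TZVP//B3LYP-D3(BJ)/def2-SVP in the gas phase. On the height of this climb, the blind forecast of 17.0 kcal/mol for the barrier in electronic energy above the separated molecules at ωB97M-V/def2-TZVP//B3LYP-D3(BJ)/def2-SVP in the gas phase came out 8.3 kcal/mol too low.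

Zero-point energy comes in with a 26.9 kcal/mol barrier in electronic energy with zero-point energy above the separated molecules at ωB97M-V/def2-TZVP//B3LYP-D3(BJ)/def2-SVP in the gas phase. Next in line comes a 25.9 kcal/mol barrier in enthalpy above the separated molecules at ωB97M-V/def2-TZVP//B3LYP-D3(BJ)/def2-SVP in the gas phase. Free energy then yields a 39.9 kcal/mol barrier in free energy (harmonic, 1 atm) above the separated molecules at ωB97M-V/def2-TZVP//B3LYP-D3(BJ)/def2-SVP in the gas phase. The treatment of low modes after Grimme gives each vibration an entropy between that of a harmonic oscillator and that of a free rotor, closer to the rotor the softer the vibration, while zero-point energy and enthalpy stay harmonic. With that treatment the saddle point has a 39.8 kcal/mol barrier in free energy (low modes after Grimme, 1 atm) above the separated molecules at ωB97M-V/def2-TZVP//B3LYP-D3(BJ)/def2-SVP in the gas phase. The standard state comes last, and the harmonic treatment yields a 38.0 kcal/mol barrier in free energy (harmonic, 1 M) above the separated molecules at ωB97M-V/def2-TZVP//B3LYP-D3(BJ)/def2-SVP in the gas phase. The low-mode treatment yields a 37.9 kcal/mol barrier in free energy (low modes after Grimme, 1 M) above the separated molecules at ωB97M-V/def2-TZVP//B3LYP-D3(BJ)/def2-SVP in the gas phase.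

Now the same geometries at other levels. The barrier in electronic energy above the separated molecules in the gas phase, always with the saddle point and the minima on both sides as optimised at B3LYP-D3(BJ)/def2-SVP, comes to 20.1 kcal/mol at B3LYP-D3(BJ)/def2-SVP, 23.4 kcal/mol at M06-2X/6-311+G(d,p), 24.1 kcal/mol at ωB97X-D/def2-SVP, 27.0 kcal/mol at ωB97X-D/def2-TZVP and 25.3 kcal/mol at ωB97M-V/def2-TZVP. Against the geometry's own level, in electronic energy in the gas phase, the change from B3LYP-D3(BJ)/def2-SVP to M06-2X/6-311+G(d,p)//B3LYP-D3(BJ)/def2-SVP raises the barrier, counted from the separated molecules, by 3.3 kcal/mol. Likewise, in electronic energy in the gas phase, the change from B3LYP-D3(BJ)/def2-SVP to ωB97X-D/def2-SVP//B3LYP-D3(BJ)/def2-SVP raises the barrier, counted from the separated molecules, by 4.0 kcal/mol. In the same comparison, in electronic energy in the gas phase, the change from B3LYP-D3(BJ)/def2-SVP to ωB97X-D/def2-TZVP//B3LYP-D3(BJ)/def2-SVP raises the barrier, counted from the separated molecules, by 6.9 kcal/mol.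

What remains is where the step leads. The path has a reaction energy of -55.6 kcal/mol in electronic energy between the minima at the two ends of the path at ωB97M-V/def2-TZVP//B3LYP-D3(BJ)/def2-SVP in the gas phase. It also has a reaction energy of -51.2 kcal/mol in electronic energy between the minima at the two ends of the path at B3LYP-D3(BJ)/def2-SVP in the gas phase. The calculation further gives a reaction energy of -59.6 kcal/mol in electronic energy between the separate, relaxed molecules of the two sides at ωB97M-V/def2-TZVP//B3LYP-D3(BJ)/def2-SVP in the gas phase. The blind forecast of -42.0 kcal/mol for the reaction energy in electronic energy between the separate, relaxed molecules of the two sides at ωB97M-V/def2-TZVP//B3LYP-D3(BJ)/def2-SVP in the gas phase came out 17.6 kcal/mol too high.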